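Cyano groups stand on or next to the reacting atoms in this step: `N#C[C:3]1=[CH:8]C[CH:4]=[CH:7]1.N#C[C:2]#[C:9]C#N>>N#C[C:3]1=[CH:7][C@@H:4]2C[C@H:8]1[C:2](C#N)=[C:9]2C#N`. As drawn, from left to right, this step is a Diels-Alder reaction with an alkyne as the dienophile.

What are the two molecules on the left? The diene `N#C[C:3]1=[CH:8]C[CH:4]=[CH:7]1` is a cyclopentadiene, a five-membered carbon ring. Its double bonds are C8-C3 and C7-C4, linked through C3-C7, and a methylene carbon joins C8 to C4. A cyano group stands on C3, while C8, C7 and C4 each carry one hydrogen. The alkyne `N#C[C:2]#[C:9]C#N` has a triple bond C2-C9 with one cyano group on each of these two carbons.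

What stands on the right? The product `N#C[C:3]1=[CH:7][C@@H:4]2C[C@H:8]1[C:2](C#N)=[C:9]2C#N` is a norbornadiene with three cyano groups, and C4 and C8 are its bridgeheads, with the methylene carbon as the one-carbon bridge.

Which bonds are new, and which are gone? C8-C2 and C4-C9 form, and no bond breaks. C8-C3 drops to a single bond, C7-C4 drops to a single bond, and C3-C7 rises to a double bond. C2-C9, triple on the left, is double on the right.

What does each new bond join? C8-C2 joins a hydrogen-bearing ring carbon, next to the cyano-bearing C3, to a cyano-bearing alkyne carbon. C4-C9 joins a hydrogen-bearing ring carbon, next to C7 with its hydrogen, to the other cyano-bearing alkyne carbon.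

Both levels are run on one set of geometries, from B3LYP-D3(BJ)/def2-SVP; the energies are electronic, in the gas phase; reaction energies are differences between the separate, relaxed molecules of the two sides. The reaction energy of this step is -29.8 kcal/mol at B3LYP/def2-SVP, -38.2 kcal/mol at B3LYP-D3(BJ)/def2-SVP; the shift is -8.4 kcal/mol. Over 121 counted steps of this class, the median shift is -8.6 kcal/mol and eight of ten fall between -10.8 kcal/mol and -6.9 kcal/mol; this step is among those counted and lies inside that span. With a further step of this class in hand, the estimate of the reaction energy at B3LYP-D3(BJ)/def2-SVP is the value at B3LYP/def2-SVP less 8.6 kcal/mol, with a margin of 2.2 kcal/mol, as far as that span reaches from the median; it is the shift's spread that the margin measures: how near either level comes to the true value is another matter. This step by the rule: -29.8 kcal/mol less 8.6 kcal/mol comes to -38.4 kcal/mol; at B3LYP-D3(BJ)/def2-SVP the calculation gives -38.2 kcal/mol; 0.2 kcal/mol apart, inside the margin.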